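This case concerns what can be reached from structures alone. The forecaster could see the two molecules, the bonds that change, the level, the medium and what was asked; it could see no number of the calculation.

The step as drawn is `CC[N:4]=[N+:8]=[N-:5].CC(C)C[C:6]#[CH:1]>>CC[n:4]1[n:8][n:5][cH:1][c:6]1CC(C)C`. The step drawn here, read from left to right, is a 1,3-dipolar cycloaddition of an azide to an alkyne. Partner A is `CC[N:4]=[N+:8]=[N-:5]`, which bears N4, N5 and N8, and partner B is `[CH:1]#[C:6]CC(C)C`, which bears C1 and C6. Partner A carries an ethyl group on N4, and N8 stands between N4 and N5. Partner B carries an isobutyl group on C6, and C1 is the terminal alkyne carbon, which bears a hydrogen. N4-C6 and N5-C1 are the two bonds that form, and they close a ring of five atoms. In the product the ethyl group on N4 and the isobutyl group on C6 stand on neighbouring ring atoms.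

From these structures the forecaster reasoned that neither partner was electronically biased. It expected an unactivated azide and an unactivated alkyne to react slowly. The forecaster assumed that the complex of the two partners had already paid part of the entropic cost, and it concluded that a free-energy barrier would remain above that complex. The forecaster argued that C1 would be the open end of the alkyne, and it mistook N5 for the more nucleophilic end of the dipole, which in an azide is the substituted nitrogen, here N4. It thought the ethyl group and the isobutyl group would meet each other, so it expected N4-C6 to be the longer of the two forming bonds. The forecaster reasoned that forming the ring should release a great deal of free energy, so it expected bond formation to stand before the midpoint at the transition state. The forecaster concluded that the transition state would be early.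

The calculation can be taken up at the saddle point. The path has a single stage, and the saddle point carries a single imaginary frequency of 429i cm-1. The optimised structure has an N5-C1 distance of 2.15 Å at the transition state. The forecast of 2.15 Å for N5-C1 proved exactly right, which counts as a hit. At the substituted ends, the calculation has an N4-C6 distance of 2.22 Å. The forecast of 2.30 Å for N4-C6 proved 0.08 Å too long, which counts as a hit. The closed ring has an N4-C6 distance of 1.37 Å at the product end of the path and an N5-C1 distance of 1.36 Å.

How far have the bonds come at the saddle point? By bond order is meant the Wiberg bond order in the IAO basis, by charge the IAO charge, at B3LYP-D3(BJ)/def2-SVP. The two forming bonds stand at a bond order of 0.26 for N4-C6 at the transition state and a bond order of 0.32 for N5-C1. Inside the partners the calculation has a bond order of 1.46 for N4-N8, a bond order of 2.10 for N8-N5 and a bond order of 2.53 for C6-C1. N4-C6 has made 21% of its change in bond order, and N5-C1 has made 23% of its change in bond order. On average the two forming bonds stand at 22% of their change in bond order. The blind forecast that the transition state would be early holds: this is an early transition state.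

The energies remain. The setting, unless another is named: free energy (harmonic, 1 M), ωB97M-V/def2-TZVP//B3LYP-D3(BJ)/def2-SVP, the gas phase, with a barrier measured from the complex of the two partners. On the shapes of the partners, the electronic distortion energy of partner A at B3LYP-D3(BJ)/def2-SVP in the gas phase, 18.9 kcal/mol, is larger than that of partner B, 7.9 kcal/mol. Next comes an electronic interaction energy of -12.5 kcal/mol between the two distorted partners at the transition state at B3LYP-D3(BJ)/def2-SVP in the gas phase. On the orbital side, the gap from the HOMO of partner A to the LUMO of partner B at B3LYP-D3(BJ)/def2-SVP, 7.9 eV, is larger than the gap from the HOMO of partner B to the LUMO of partner A at B3LYP-D3(BJ)/def2-SVP, 6.5 eV. The whole step carries a reaction energy of -60.4 kcal/mol at ωB97M-V/def2-TZVP//B3LYP-D3(BJ)/def2-SVP in the gas phase, in free energy (harmonic, 1 M), between the minima at the two ends of the path. The climb comes out as a 14.2 kcal/mol barrier at B3LYP-D3(BJ)/def2-SVP in the gas phase, in electronic energy, above the separated molecules. Finally the calculation gives a 26.1 kcal/mol barrier at ωB97M-V/def2-TZVP//B3LYP-D3(BJ)/def2-SVP in the gas phase, in free energy (harmonic, 1 M), above the complex of the two partners. The blind forecast of 26.0 kcal/mol for the barrier in free energy (harmonic, 1 M) above the complex of the two partners at ωB97M-V/def2-TZVP//B3LYP-D3(BJ)/def2-SVP in the gas phase proved 0.1 kcal/mol too low, which counts as a hit.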